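`C[C:4](C)=[O+:9][O-:5].[OH2:3]>>C[C:4](C)([O:9][OH:5])[OH:3]`

`N#CC[C:4](CC#N)=[O+:9][O-:5].[OH2:3]>>N#CC[C:4](CC#N)([O:9][OH:5])[OH:3]`

One class holds both reactions shown: taken from left to right as drawn, either one is an addition of the O-H bond of a single water or alcohol molecule across a carbonyl oxide, computed in the gas phase.

The single change between the two structures is one of substituent: a hydrogen on each of the two carbons bonded to C4 in the hydrogen member is a cyano group in the cyano member. In both members the left-hand side holds two separate molecules. One is the carbonyl oxide, in which C4 is double-bonded to O9, and O9, formally positive, is bonded to O5, formally negative. The other is water, with O3 bonded to H3. The right-hand side holds one neutral molecule, with a hydroxyl group and a hydroperoxy group on C4. Two bonds are new there: C4-O3 forms, and O5-H3 forms. O3-H3 breaks. C4-O9 drops to a single bond, and the formal charges on O9 and O5 are gone. In the cyano member, one methylene carbon stands between each cyano group and C4, on the left-hand side and on the right-hand side alike. Neither cyano group is bonded to an atom whose bonds change.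

One definition serves both members: right-hand side less left-hand side, taken between the separate, relaxed molecules of the two sides; a difference of 1.0 kcal/mol or less is too close to call; above that, the lower reaction energy is the more negative or less positive one; the structures of reactants and products were optimised once, at B3LYP-D3(BJ)/def2-SVP, and their harmonic frequencies come from that level too; the four reaction energies are computed at B3LYP-D3(BJ)/def2-SVP for the gas phase; in the zero-point-corrected energy each molecule's electronic energy is raised by the zero-point energy of its harmonic vibrations.

The hydrogen member has a reaction energy of -44.1 kcal/mol in electronic energy, the cyano member one of -52.4 kcal/mol: the cyano member is lower in reaction energy by 8.3 kcal/mol.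

In the zero-point-corrected energy the reaction energy of the hydrogen member is -39.3 kcal/mol and that of the cyano member -47.8 kcal/mol: the cyano member is lower in reaction energy by 8.5 kcal/mol.

The difference, the cyano member's reaction energy less the hydrogen member's, is itself a reaction energy: that of a formal exchange, the cyano member's reaction run forwards and the hydrogen member's run backwards.

The hydrogen member's reaction energy shifts by +4.8 kcal/mol between electronic energy and the zero-point-corrected energy; the cyano member's shifts by +4.6 kcal/mol; with its sign, the difference is -8.3 kcal/mol before and -8.5 kcal/mol after the change, 0.2 kcal/mol apart.

In this class, where 132 pairs of 95 reactions are counted, signs aside, the median is 3.7 kcal/mol for a reaction energy's shift and 0.3 kcal/mol for a difference's change, and 1.1 kcal/mol bounds the change in eight pairs out of ten; for the 87 pairs that can be ranked in electronic energy, the ranking in the zero-point-corrected energy is the same in 80, reversed in none and too close to call in 7; this pair was itself counted.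

For a pair of the class that was not counted, take the difference in the zero-point-corrected energy to be its value in electronic energy: within 1.1 kcal/mol of that value eight times out of ten; the lower member stays the lower in 80 of 87 pairs that can be ranked; one reaction energy alone shifts by 3.7 kcal/mol in the median, at least double the 0.3 kcal/mol of a difference; the accuracy of the harmonic treatment is not what these counts test.

This pair: a change of 0.2 kcal/mol in the difference, within the 1.1 kcal/mol that covers eight pairs in ten; the ranking is the same both times: the cyano member lies lower in electronic energy and in the zero-point-corrected energy.

How often such an estimate holds was counted on some computed cases of the class; for further cases it may hold less often.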